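`C[N:9]([CH2:3][CH:6]=[CH2:4])[C:2](N1CCCC1)=[CH2:5]`

A: The bonds, to begin with. C5-C4 forms and N9-C3 breaks, all in the same step. The starting molecule is `C[N:9]([CH2:3][CH:6]=[CH2:4])[C:2](N1CCCC1)=[CH2:5]`, and it ends as `C/[N:9]=[C:2](\N1CCCC1)[CH2:5][CH2:4][CH:6]=[CH2:3]`.

B: Let me read the labels. N9 carries a methyl group, the allyl chain through C3, and C2. C2 also holds the pyrrolidine nitrogen and the terminal methylene C5. Is that right?

A: Yes. The allyl chain runs C3, C6, C4, with C4 as its free end. The new bond joins C5 to that end.

B: And the bonds in between?

A: C2-N9 rises to a double bond, and so does C3-C6. C5-C2 drops to a single bond, and C6-C4 drops to a single bond as well. The pyrrolidine ring and the methyl group on N9 stay as drawn.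

B: Which atoms make up the reacting set at the saddle point?

A: C5, C2, N9, C3, C6 and C4. At the saddle point they form a ring of six atoms, and the optimised structure has it as a chair.

B: How high is the climb to that chair? Say how you count.

A: Throughout, energies are given in electronic energy at B3LYP-D3(BJ)/def2-SVP in the gas phase, unless something else is named, and a barrier is counted from the reactant at its lowest located minimum. The search for the saddle point ends with a 39.1 kcal/mol barrier in electronic energy above the reactant at its lowest located minimum at B3LYP-D3(BJ)/def2-SVP in the gas phase.

B: And the two sides of the step against each other?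

A: The amidine product comes with a reaction energy of -7.3 kcal/mol in electronic energy between the separate, relaxed molecules of the two sides at B3LYP-D3(BJ)/def2-SVP in the gas phase.

B: What does the number become at other levels, as single points on the same stationary points? Take the other basis set before the other functional.

A: The next level returns a 39.3 kcal/mol barrier in electronic energy above the reactant at its lowest located minimum at B3LYP-D3(BJ)/def2-TZVP//B3LYP-D3(BJ)/def2-SVP in the gas phase. Set against the geometry's own level, in electronic energy in the gas phase, the change from B3LYP-D3(BJ)/def2-SVP to B3LYP-D3(BJ)/def2-TZVP//B3LYP-D3(BJ)/def2-SVP moves the barrier, counted from the reactant at its lowest located minimum, by 0.2 kcal/mol, which counts as about the same. For the two sides it has a reaction energy of -8.2 kcal/mol in electronic energy between the separate, relaxed molecules of the two sides at B3LYP-D3(BJ)/def2-TZVP//B3LYP-D3(BJ)/def2-SVP in the gas phase.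

B: Then the third level?

A: There the chair stands at a 40.4 kcal/mol barrier in electronic energy above the reactant at its lowest located minimum at M06-2X/6-31G(d)//B3LYP-D3(BJ)/def2-SVP in the gas phase. The two sides come with a reaction energy of -9.0 kcal/mol in electronic energy between the separate, relaxed molecules of the two sides at M06-2X/6-31G(d)//B3LYP-D3(BJ)/def2-SVP in the gas phase.

B: And its shift against the starting level?

A: Here, in electronic energy in the gas phase, the change from B3LYP-D3(BJ)/def2-SVP to M06-2X/6-31G(d)//B3LYP-D3(BJ)/def2-SVP raises the barrier, counted from the reactant at its lowest located minimum, by 1.3 kcal/mol.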